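Let us put the step on the board: `COC(=O)/C(C(=O)Nc1nccs1)=C1/SC([C:3]([O:2][CH2:8][CH:9]=[CH2:1])=[CH2:7])=NN1c1ccc(S(N)(=O)=O)cc1>>COC(=O)/C(C(=O)Nc1nccs1)=C1/SC([C:3](=[O:2])[CH2:7][CH2:1][CH:9]=[CH2:8])=NN1c1ccc(S(N)(=O)=O)cc1`. C3 carries O2, C7 and a ring carbon. That ring is five-membered, with one sulfur and two nitrogens. O2 also carries the allyl chain, with C8 as its methylene, C9 as its middle carbon and C1 as its terminal methylene. C7 is a bare methylene, and the chain bears nothing but hydrogen.

Which bonds have to change? As drawn, C1-C7 forms and C8-O2 breaks. C3-C7 becomes a single bond, O2-C3 becomes a double bond, C9-C8 becomes a double bond, and C1-C9 drops to a single bond. In kind, the step is a Claisen rearrangement of an allyl enol ether.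

What should we make of the groups? The forecaster judged that the ring on C3 was the only perturbation of the step. The forecaster expected this conjugating and electron-poor ring to lower the barrier below that of the unsubstituted parent ether. It thought the ring would stabilise enolate-like character in the fragment of O2, C3 and C7. The forecaster pictured a transition state with bond breaking ahead of bond making. It reasoned that the ring should push the structure toward the dissociative side and make C8-O2 somewhat longer than in the parent. It expected C1-C7 to be long there as well.

Now let us look at the two bonds in the calculation. For reference we have C8-O2 measuring 1.44 Å at the start of the path and C1-C7 measuring 1.54 Å at the product end of the path. The saddle point shows lengths of 2.17 Å for C1-C7 and 1.86 Å for C8-O2 in the transition structure. For the forming bond, the forecast of 2.30 Å for C1-C7 was 0.13 Å too long. The forecast of 1.97 Å for C8-O2 proved 0.11 Å too long.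

What about the bond orders? GFN2-xTB yielded the Wiberg bond orders. The saddle point carries C1-C7 with a bond order of 0.38 at the saddle and C8-O2 with a bond order of 0.48. On the enol ether side we have O2-C3 with a bond order of 1.36 and C3-C7 with a bond order of 1.43. On the allyl side we have C9-C8 with a bond order of 1.37 and C1-C9 with a bond order of 1.52.

Now the energies: gas-phase electronic energy is meant, counted from the path's first minimum, unless noted. Both energies and geometries were taken from OrbMol v2, which is a neural network potential. How high is the saddle point? The climb comes out as a 27.6 kcal/mol barrier. The blind guess of 26.0 kcal/mol for the barrier came out 1.6 kcal/mol too low. And the product side? The step closes with a reaction energy that comes to -17.4 kcal/mol from one end of the path to the other. The barrier belongs to one starting conformer. The potential imitates ωB97M-V/def2-TZVPD. A shift fitted to DFT on steps of this kind lowered the energy of the saddle point by three tenths of a kcal/mol.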